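Start with the drawing: `FC(F)(F)/[CH:5]=[CH:1]/[CH:9]=[CH2:2].C[C:7]#[C:6]C#N>>C[C:7]1=[C:6](C#N)[C@@H:5](C(F)(F)F)[CH:1]=[CH:9][CH2:2]1`. The diene `[CH2:2]=[CH:9]/[CH:1]=[CH:5]/C(F)(F)F` carries a trifluoromethyl group on its end carbon C5, and its other end, C2, is a bare methylene. The alkyne `C[C:7]#[C:6]C#N` has a cyano group on C6 and a methyl group on C7. The second member differs in one group only: the diene `[CH2:2]=[CH:9]/[CH:1]=[CH:5]/C` has a methyl group on C5. Two bonds form, C2-C7 and C5-C6, and they close a ring of six carbons. The group that varies sits directly on C5, an atom that gains a bond, and it ends up on the ring carbon next to the one bearing the cyano group. In the same step C9-C1 rises to a double bond, C2-C9 and C1-C5 each drop to a single bond, and C6-C7 drops from a triple to a double bond.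

The forecaster reasoned that the diene would supply the filled orbital and the alkyne the empty one. A methyl group on C5 should push density into the diene and bring the two orbitals closer in energy, which would bring the barrier down. A trifluoromethyl group on C5 should pull density out of the diene and set the two orbitals further apart, and that would leave a weaker orbital match. The forecaster thought this group would also add to the barrier by its size, because it would stand right against C6 as that bond formed. The forecaster concluded that the methyl member would have the clearly lower barrier.

Here the level is ωB97M-V/def2-TZVP//B3LYP-D3(BJ)/def2-SVP in the gas phase, energies are told in electronic energy and a barrier is measured from the separated molecules, save where something else is named. As to the two barriers, the blind forecast that the methyl member would have the lower barrier holds: the barrier in electronic energy above the separated molecules at ωB97M-V/def2-TZVP//B3LYP-D3(BJ)/def2-SVP in the gas phase for the trifluoromethyl member, 26.3 kcal/mol, is higher than that for the methyl member, 22.1 kcal/mol. The blind forecast of 4.0 kcal/mol for the gap by which the methyl member would lie below the other, both barriers taken in electronic energy above the separated molecules at ωB97M-V/def2-TZVP//B3LYP-D3(BJ)/def2-SVP in the gas phase, came out 0.2 kcal/mol too small, which counts as a hit. In the calculation, the barrier in electronic energy above the separated molecules at ωB97M-V/def2-TZVP//B3LYP-D3(BJ)/def2-SVP in the gas phase of the trifluoromethyl member lies 4.2 kcal/mol above that of the methyl member.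

Next come the two transition states. Charges are IAO charges and bond orders are Wiberg bond orders in the IAO basis, at B3LYP-D3(BJ)/def2-SVP. The varied group sits on C5, and the charge there is the place to start. The charge on C5 at the transition state of the methyl member, -0.06 e, is more positive than that at the transition state of the trifluoromethyl member, -0.17 e. At the other end of C5-C6, the charge on C6 at the transition state of the methyl member, -0.13 e, is more negative than that at the transition state of the trifluoromethyl member, -0.10 e.

Now the two new bonds themselves. At the transition state of the methyl member, C2-C7 is further along than C5-C6. How evenly do they change in each member? The synchronicity at the transition state of the trifluoromethyl member, 0.76, is larger than that at the transition state of the methyl member, 0.61. The two members are about the same in the mean share of their change in bond order that the two forming bonds have made, the charge on C2 and the charge on C7, all at the transition state. As for the place of the saddle point on the path, the transition state is early in both members.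

Where does the step end? The reaction energy in electronic energy between the separate, relaxed molecules of the two sides at ωB97M-V/def2-TZVP//B3LYP-D3(BJ)/def2-SVP in the gas phase for the methyl member, -63.1 kcal/mol, and that for the trifluoromethyl member, -63.3 kcal/mol, are about the same.

One more look at the barriers closes the comparison. The barrier in electronic energy above the separated molecules at B3LYP-D3(BJ)/def2-SVP in the gas phase for the methyl member, 14.8 kcal/mol, is lower than that for the trifluoromethyl member, 20.2 kcal/mol.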